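Begin with the ring of atoms in which the bonds change, and take it from the reaction as drawn: `CC(C)(C)/[CH:2]=[CH:3]/[CH2:9][O:8][C:7](C(Cl)(Cl)Cl)=[NH:5]>>CC(C)(C)[C@H:2]([CH:3]=[CH2:9])[NH:5][C:7](C(Cl)(Cl)Cl)=[O:8]`. At the saddle point the reacting atoms form a ring of six, in a chair: N5, C7, O8, C9, C3 and C2, in that sequence around the ring.

How do you find those six atoms? You walk along the reactant. Start at C2, which carries the tert-butyl group and a double bond to C3. From C3 a single bond runs to the methylene carbon C9. C9 is bonded to O8, O8 is bonded to C7, and C7 carries the trichloromethyl group and a double bond to N5, which bears one hydrogen. That is an open chain of six atoms, with N5 at one end and C2 at the other.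

Now look at the product side. What has happened to the two ends? N5 is bonded to C2 there, and the link from O8 to C9 is gone: N5-C2 forms and O8-C9 breaks.

Next, count the double bonds. The reactant has two, between C2 and C3 and between C7 and N5. The product has two as well, between C3 and C9 and between C7 and O8. So C9-C3 rises to a double bond and C3-C2 drops to a single bond, while C7-O8 rises to a double bond and N5-C7 drops to a single bond. All six changes belong to the same step.

What stays put? The tert-butyl group stays on C2, the trichloromethyl group stays on C7, and N5 keeps its hydrogen. O8 ends as the carbonyl oxygen of an amide, with N5 as its nitrogen. C2 becomes a stereocentre carrying hydrogen, the tert-butyl group, N5 and a vinyl group, and the product is drawn as one enantiomer. The product is an isomer of the reactant, with the same atoms on both sides of the arrow.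

No structure was relaxed in a solvent: each number there rests on single points at the gas-phase geometries and is set against the gas phase; energies are electronic, at B3LYP-D3(BJ)/def2-SVP, the barrier counted from the minimum at the reactant end of the path; 0.5 kcal/mol or less counts as about the same. The calculation gives a barrier of 28.3 kcal/mol in the gas phase. In the conductor-like model acetonitrile lowers the barrier by 2.1 kcal/mol and toluene lowers it by 1.1 kcal/mol. In SMD acetonitrile lowers the barrier by 2.1 kcal/mol and toluene lowers it by 1.0 kcal/mol. Which of the two continuum models is used, the conductor-like one or SMD, moves the barrier by no more than 0.5 kcal/mol for either solvent. By charge is meant the IAO charge. The labelled atoms are the imidate nitrogen N5, its carbon C7, the oxygen O8 and the three chain carbons C9, C3 and C2: at them N5-C2 forms, O8-C9 breaks, C7-O8 and C9-C3 each rise to a double bond, and N5-C7 and C3-C2 each drop to a single bond. The labelled atoms bear about as much charge, whatever its sign, at the transition state as at the reactant end of the path. In every 100 steps computed alike whose labelled atoms bear about as much charge, signs aside, at the transition state, acetonitrile in the conductor-like model lowers the barrier in 51, raises it in 16 and leaves it about the same in 33: this step belongs to the 51 with the lower barrier; in SMD acetonitrile lowers this step's barrier.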